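`Br[C:6]#[N+:8][O-:5].C[C:2](C)=[CH2:1]`

Let us start, as always, with the atoms that do the work. The reacting atoms form a ring of five: C1, C2, O5, N8 and C6. Three of them come from `Br[C:6]#[N+:8][O-:5]`, where C6 carries the bromine, N8 has the formal positive charge and O5 the formal negative one. The other two come from `C[C:2](C)=[CH2:1]`, where C1 is the methylene end and C2 bears the two methyl groups. The product is `C[C:2]1(C)[O:5][N:8]=[C:6](Br)[CH2:1]1`, a five-membered ring with oxygen and nitrogen side by side.

Which bonds must change? You can read that off the drawings. C6-C1 forms, joining the brominated carbon to the methylene end. O5-C2 forms, joining the oxygen to the carbon with the two methyl groups. Inside the partners, C6-N8 is drawn triple at the start and double in the product, and C1-C2 drops to a single bond.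

That leaves you with questions the drawings cannot answer. Where on the path does the transition state lie? How long are the two new bonds there? How high is the barrier? And does the ring close in one go, or is there a stop on the way?

Two conventions, then we walk. On the words: by bond order is meant the Wiberg bond order in the IAO basis, by charge the IAO charge. On the energies: barriers are counted from the complex of the two partners; unless something else is named they are given in electronic energy, in the gas phase, at B3LYP-D3(BJ)/def2-SVP.

Take the last question at once: the path runs in one stage. So you have a single saddle point to find. Where is it? In the calculation the transition state comes at 24% of the stretch of the path in which the bonds change, and judged by how far the bond changes have come, the transition state is early.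

Now stand at that point and look at the two gaps across the ring, carbon to carbon on one side, oxygen to carbon on the other. Here is what you see: 24% into the stretch of the path in which the bonds change, the electronic energy at B3LYP-D3(BJ)/def2-SVP in the gas phase stands at 10.9 kcal/mol above the complex of the two partners; C6-C1 is 2.28 Å long (bond order 0.25), O5-C2 is 2.52 Å long (0.15).

How high is that, as a barrier? The geometry's own method yields a barrier of 10.9 kcal/mol in electronic energy above the complex of the two partners at B3LYP-D3(BJ)/def2-SVP in the gas phase. A single-point energy on the same geometries gives a barrier of 14.0 kcal/mol in electronic energy above the complex of the two partners at ωB97M-V/def2-TZVP//B3LYP-D3(BJ)/def2-SVP in the gas phase.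

Past the saddle point, keep your eye on the same two contacts and ask of each where it reaches the midpoint of its change. For the carbon-carbon contact, C6-C1 is half changed at 40% of the stretch of the path in which the bonds change. For the oxygen-carbon contact, O5-C2 is half changed at 55% of that stretch.

What remains is the product end of the stretch. Look once again at both new bonds of the ring, and at the energy relative to where you began: 97% into the stretch of the path in which the bonds change, the electronic energy at B3LYP-D3(BJ)/def2-SVP in the gas phase stands at 38.2 kcal/mol below the complex of the two partners; C6-C1 is 1.54 Å long (bond order 0.99), O5-C2 is 1.68 Å long (0.78).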